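Read the groups at the reacting atoms in `C/[C:8](=[N:6]/[C:9](O)=[CH2:1])[CH2:4]C>>C[C-:8]=[N+:6]=[C:9](O)[CH2:1][CH2:4]C`: C9 carries a hydroxyl group and the terminal methylene C1, and C8 carries a methyl group and an ethyl group, whose methylene carbon is C4. What changes in this step is this: a carbon-carbon bond forms, a carbon-carbon bond breaks, a carbon-nitrogen single bond becomes a double bond and a carbon-carbon double bond becomes a single bond; the class of this step holds steps that start from one molecule, taken from a public data set and computed anew, that share one pattern of such changes with it. The sorting looks at the changing bonds and at which of them share an atom, at nothing beyond in the molecule; the members hold up to 9 non-hydrogen atoms. The reactant is an open chain in which C1 is double-bonded to C9, C9 is single-bonded to N6, and N6 is double-bonded to C8. C1 and C8 stand at the two ends of this four-atom stretch, with C9 and N6 between them. A methyl group stands on C4. C4-C8 breaks, and the new bond C4-C1 forms, linking C4 to the other end of the stretch. C9-C1 drops to a single bond. C9-N6 rises to a double bond. The product has a propyl group on C9, made up of C1, C4 and the methyl group of C4, and the hydroxyl group stands beside it. N6 has double bonds to both C8 and C9 and bears a formal positive charge. C8 bears a formal negative charge, and its two neighbours are N6 and its methyl group. The two barriers are taken from the minimum at the reactant end of the path; one level serves throughout, B3LYP-D3(BJ)/def2-SVP in the gas phase, for geometries and harmonic frequencies too; in this class one molecule passes through the saddle point. To the electronic barrier is added the change in zero-point energy, the energy that a molecule's vibrations keep even at absolute zero. -2.8 kcal/mol: that is the correction of this step, whose barrier is 86.0 kcal/mol in electronic energy and 83.2 kcal/mol with zero-point energy. -2.8 kcal/mol is the median correction over 36 of the class's steps, and -3.6 kcal/mol to -1.4 kcal/mol holds four in five of them; the step told here lies inside that range. The rule to carry over: electronic barrier less 2.8 kcal/mol gives the barrier with zero-point energy, within 1.4 kcal/mol for at least four in five counted steps. Here: 86.0 kcal/mol less 2.8 kcal/mol leaves 83.2 kcal/mol, against 83.2 kcal/mol computed: 0.0 kcal/mol apart, inside the margin.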